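At the reactant end of the path stands a five-membered carbon ring with three substituents, `COC[C:8]1=[CH:4][C@:3](C)([C:9](=O)OC)[CH:6]=[CH:1]1`. Read in order, the ring atoms are C8, C4, C3, C6 and C1, with double bonds drawn at C4-C8 and C1-C6. The lone saturated ring atom, C3, carries a methyl group and the ester group, which is attached through its carbonyl carbon C9. The methoxymethyl group stands on C8, and C1, C4 and C6 each bear one hydrogen. The step as drawn is `COC[C:8]1=[CH:4][C@:3](C)([C:9](=O)OC)[CH:6]=[CH:1]1>>COC[C:8]1=[CH:1][CH:6]=[C:3](C)[C@H:4]1[C:9](=O)OC`. As drawn, from left to right, this step is a [1,5]-sigmatropic shift of an acyl group around a cyclopentadiene ring. On the right of the arrow, C3 carries the methyl group alone, and C4 carries the ester group beside its hydrogen. C9 stays bonded to its carbonyl oxygen and to its methoxy oxygen in both structures, so the ester group stays intact. The bond C9-C4 forms and the bond C9-C3 breaks. C4-C8 drops to a single bond, and so does C1-C6. C3-C6 rises to a double bond, and so does C8-C1. Both structures hold two ring double bonds, and the ring stays five-membered. The drawing settles which bonds change; the height of the path and the order of events stand open.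

Barriers are counted from the minimum at the reactant end of the path; unless something else is named they are given in electronic energy, in the gas phase, at B3LYP-D3(BJ)/def2-SVP. Further, by bond order is meant the Wiberg bond order in the IAO basis, by charge the IAO charge. The atoms to watch are C9, C3 and C4: at 1% of the stretch of the path in which the bonds change the electronic energy at B3LYP-D3(BJ)/def2-SVP in the gas phase is 9.2 kcal/mol above the minimum at the reactant end of the path, with C9-C4 at 2.23 Å (bond order 0.07), C9-C3 at 1.57 Å (0.86).

Where on the path does the transition state lie? The transition state comes at 52% of the stretch of the path in which the bonds change. Judged by how far the bond changes have come at the transition state, 48% on average (under 40% early, over 60% late), the transition state is central; the per cent of the stretch says where it lies on the way, which is another measure. The transition state carries a barrier of 27.2 kcal/mol in electronic energy above the minimum at the reactant end of the path at B3LYP-D3(BJ)/def2-SVP in the gas phase. Beside it stands a barrier of 29.8 kcal/mol in electronic energy above the minimum at the reactant end of the path at ωB97M-V/def2-TZVP//B3LYP-D3(BJ)/def2-SVP in the gas phase.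

Do C9-C3 and C9-C4 change together, or one after the other? Along the path C9-C3 and C9-C4 change together. Along the path the bonds change in one stage. And how do the two bonds compare at the saddle point? C9-C3 and C9-C4 are about equally far along at the transition state.

The atoms to compare at the saddle point are again C9, C3 and C4: at 52% of the stretch of the path in which the bonds change the electronic energy at B3LYP-D3(BJ)/def2-SVP in the gas phase is 27.2 kcal/mol above the minimum at the reactant end of the path, with C9-C4 at 1.84 Å (bond order 0.46), C9-C3 at 1.83 Å (0.48). At 52% of that stretch the path is not yet at its end: the energy there lies 32.8 kcal/mol above the minimum at the product end of the path. The step has a reaction energy in electronic energy between the minima at the two ends of the path at B3LYP-D3(BJ)/def2-SVP in the gas phase that comes to -5.6 kcal/mol.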